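`COC(=O)[C:4]1=[C:8](C(F)(F)F)[C@@H:1]2CC[C@H:2]1[C:3]2=[O:7]>>COC(=O)[C:4]1=[CH:2]CC[CH:1]=[C:8]1C(F)(F)F.[C-:3]#[O+:7]`

`CCC[C:4]1=[C:8](C(F)(F)F)[C@H:1]2CC[C@@H:2]1[C:3]2=[O:7]>>CCC[C:4]1=[CH:2]CC[CH:1]=[C:8]1C(F)(F)F.[C-:3]#[O+:7]`

As drawn, from left to right, either reaction is a cheletropic loss of carbon monoxide from a cyclic ketone to a diene.

Same in both members: a bicyclic ketone with seven ring carbons. A six-membered ring runs through C1, C8, C4, C2 and two methylene carbons, and the ketone carbon C3 bridges C1 and C2, with O7 on it. The ring double bond is C8-C4, and a trifluoromethyl group sits on C8. Two bonds break, C1-C3 and C2-C3, and C3 leaves with O7 still attached. No bond forms between atoms that were apart. Inside the ring, C1-C8 rises to a double bond and C4-C2 rises to a double bond, while C8-C4 drops to a single bond. C3-O7 is drawn double in the ketone and triple in carbon monoxide.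

The one change: the group on C4, an ester group in the methoxycarbonyl member and a straight three-carbon chain in the propyl member. Note where it sits. C4 belongs to neither breaking bond, but it is directly bonded to C2, an atom that loses a bond, and it lies two bonds from C3.

Products for each member: carbon monoxide and the ring diene, which keeps the two methylene carbons and both substituents, on C8 and C4.

Both media use one set of geometries, optimised in the gas phase; a barrier means, for both members, the height above the reactant at its lowest located minimum; a gap is called only where it is larger than 1.0 kcal/mol; electronic energy and the level B3LYP-D3(BJ)/def2-SVP apply to every barrier here.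

In the gas phase the barrier is 32.2 kcal/mol for the methoxycarbonyl member and 35.7 kcal/mol for the propyl member, a gap of 3.5 kcal/mol with the methoxycarbonyl member as the lower.

In a conductor-like polarizable continuum model of toluene the calculation gives 32.9 kcal/mol for the methoxycarbonyl member and 36.7 kcal/mol for the propyl member: the two lie 3.8 kcal/mol apart, and the methoxycarbonyl member has the lower barrier.

From the gas phase to the conductor-like model of toluene the methoxycarbonyl member's barrier moves by +0.7 kcal/mol and the propyl member's by +1.0 kcal/mol; the gap between the two, counted as the propyl member's barrier less the methoxycarbonyl member's, changes from +3.5 kcal/mol to +3.8 kcal/mol, by 0.3 kcal/mol.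

Among 320 counted pairs that 264 reactions of the class form, a gap moves by 0.1 kcal/mol in the median where a barrier moves by 1.1 kcal/mol (sizes alone), and by 0.3 kcal/mol or less in eight pairs of ten; the order that is called in the gas phase, in 131 pairs, stands in the conductor-like model of toluene in 122, is turned round in none and is too close to call in 9; this pair is among those counted.

Where a further pair of the class comes in, the gap in the gas phase stands for the gap in the conductor-like model of toluene, give or take 0.3 kcal/mol in eight cases of ten; the barriers themselves move at least twice as far: 1.1 kcal/mol in the median against 0.1 kcal/mol; how true the continuum model is lies outside these numbers.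

This pair's gap moves by 0.3 kcal/mol, within the allowance of 0.3 kcal/mol; the methoxycarbonyl member has the lower barrier in the gas phase and in the conductor-like model of toluene alike: the order holds.

How often such an estimate holds was counted on some computed cases of the class; for further cases it may hold less often.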